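`C[C:8](C)=[O+:9][O-:4].COCCC[SH:1]`

C8-S1 and O4-H1 are the bonds to be made, and S1-H1 is the bond to be broken, in `C[C:8](C)=[O+:9][O-:4].COCCC[SH:1]>>COCCC[S:1][C:8](C)(C)[O:9][OH:4]`.

As drawn, from left to right, this step is an addition of the S-H bond of a single thiol molecule across a carbonyl oxide, computed in the gas phase.

What is the molecule on the left that holds C8? It is `C[C:8](C)=[O+:9][O-:4]`, with C8, O9 and O4 joined in a chain of three heavy atoms. C8 carries two methyl groups and a double bond to O9. O9 bears a formal positive charge, and O4, at the end of the chain, bears a formal negative charge.

And its partner? It is the thiol `COCCC[SH:1]`. S1 bears H1 and one end of a straight three-carbon chain, and the other end of that chain carries a methoxy group.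

What stands on the right? One molecule, `COCCC[S:1][C:8](C)(C)[O:9][OH:4]`, with no formal charge on any atom. C8-S1 forms, and C8-O9 drops to a single bond. C8 now holds four single bonds: to two methyl carbons, to S1 and to O9. S1 is a sulfide sulfur, joined to C8 and to the chain.

Where does H1 end up? H1 passes from S1 to O4, and O4 is the terminal oxygen of a hydroperoxy group on C8.

By reaction energy is meant the difference between the separate, relaxed molecules of the two sides; electronic energies in the gas phase are used throughout; both levels are run on one set of geometries, from B3LYP-D3(BJ)/def2-SVP.

For this step the calculation gives a reaction energy of -43.4 kcal/mol at M06-2X/def2-TZVP and of -42.3 kcal/mol at ωB97M-V/def2-TZVP; the shift is +1.1 kcal/mol.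

Over 92 counted steps of this class, the median shift is +0.9 kcal/mol, with eight of ten between +0.7 kcal/mol and +1.2 kcal/mol; among those counted, this step lies inside that span.

With a further step of this class in hand, the estimate of the reaction energy at ωB97M-V/def2-TZVP is the value at M06-2X/def2-TZVP plus 0.9 kcal/mol, with a margin of 0.3 kcal/mol, as far as that span reaches from the median; that margin is on the change of level alone.

For this step the rule yields -43.4 kcal/mol plus 0.9 kcal/mol, that is -42.5 kcal/mol, where ωB97M-V/def2-TZVP gives -42.3 kcal/mol, 0.2 kcal/mol away, inside the margin; without the median shift the two values lie 1.1 kcal/mol apart.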